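Here is the step: `CC(=O)O[C@@H]1CC[C@]2([C@@H](C[C@H]([C:3](=[CH2:5])C(OC)=O)CC2)[C@@]1(O)C)C.[CH2:7][N:1](C)C>>[C@@]12([C@H]([C@]([C@@H](CC2)OC(=O)C)(C)O)C[C@@H](CC1)[C:3]([CH2:5][CH2:7][N:1](C)C)C(OC)=O)C`. At first sight the forecaster pictured a carbon-centred radical at C7 attacking the terminal carbon C5. As drawn, the step is an attack of a carbon radical at the unsubstituted end of an alkene that bears a carbonyl group.

I read the drawing next. C5 is a methylene carbon, double-bonded to C3. C3 bears the ester group and a ring carbon. C7 stands on N1, and N1 carries two methyl groups. C5-C7 is the one bond that forms. C5-C3 falls to a single bond. In the product the radical centre stands on C3.

Now the forecast, one step at a time. The forecaster reasoned that the nitrogen lone pair would donate into the singly occupied orbital on C7. That should make the radical strongly nucleophilic. The forecaster judged the alkene electron-poor through its ester group. It expected a good polar match, with charge flowing toward the ester-bearing alkene. The forecaster concluded that the transition state should be early, with a long forming bond. For separated partners it expected an easy approach to C5. The forecaster assumed that the large substrate would bind the radical through weak contacts at its polar groups. It reasoned that some of that binding would have to be given up to reach C5. That cost should be greater if the radical sat away from the alkene. It should lift the barrier above the value for separated partners.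

I turn to the calculation. Values are gas-phase electronic energy, measured from the complex of the two partners. The source of the energies and structures is a neural network potential, OrbMol v2.

I begin with the two bonds beside the attack. The computation yields a C5-C3 length of 1.33 Å in the path's first minimum, beside an N1-C7 separation of 1.38 Å at the path's reactant end. I go to the saddle point. There I read C5-C3 at 1.36 Å in the transition state and N1-C7 at 1.36 Å at the saddle point. The new bond comes next. The optimised structure shows a C5-C7 length of 2.38 Å at the transition state. The forecast of 2.33 Å for C5-C7 is 0.05 Å shorter than the calculated value.

I go on to the product. Its geometry has C5-C7 of length 1.56 Å at the product end, C5-C3 at 1.49 Å at the path's product end and N1-C7 at 1.44 Å in the path's last minimum.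

Now the energies. How far apart do the two sides lie? This step carries a -19.4 kcal/mol reaction energy between the two end minima. How high is the climb? I write down a barrier that comes to 3.0 kcal/mol. The blind forecast of 6.0 kcal/mol for the barrier lies 3.0 kcal/mol over the calculated value. The barrier counts from one arrangement and conformer of the partners, and a lower one may exist. The potential was trained to match ωB97M-V in def2-TZVPD.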